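Look at the groups on the reacting atoms in `C/[N+:7]([CH2-:2])=[CH:4]/C#N.CC[C:9]#[CH:3]>>CC[C:9]1=[CH:3][C@H:4](C#N)[N:7](C)[CH2:2]1`. As drawn, from left to right, this step is a 1,3-dipolar cycloaddition of an azomethine ylide to an alkyne. What do you see on the ylide `[CH2-:2]/[N+:7](C)=[CH:4]\C#N`? Its nitrogen, N7, carries a methyl group and a formal positive charge. One carbon on N7, C2, is a methylene end with a formal negative charge. The other, C4, is joined to N7 by a double bond and carries one hydrogen and a cyano group. And on the alkyne `[CH:3]#[C:9]CC`? The triple bond runs between C3, which bears a hydrogen, and C9, which bears an ethyl group. Which bonds must form? Two: C4-C3 and C2-C9. What is new in the product `CC[C:9]1=[CH:3][C@H:4](C#N)[N:7](C)[CH2:2]1`? It has a ring of five atoms, C2, N7, C4, C3 and C9, with a double bond between C3 and C9. N7 is now neutral, with three single bonds, and C4 is a stereocentre. On geometries from B3LYP-D3(BJ)/def2-SVP throughout: electronic energies in the gas phase, with barriers from the separated molecules. At B3LYP/def2-SVP this step's barrier is 9.8 kcal/mol, at B3LYP-D3(BJ)/def2-SVP 2.5 kcal/mol: a move by -7.3 kcal/mol. In its class, 49 steps computed alike, the same change comes to -7.8 kcal/mol in the median and to between -9.4 kcal/mol and -6.9 kcal/mol in eight of ten: this step lies inside that span. For a next step computed alike expect the barrier at B3LYP-D3(BJ)/def2-SVP within 1.6 kcal/mol of its barrier at B3LYP/def2-SVP plus the class's median: of the steps counted, eight of ten or more bear that out. If nothing is added, this step's barrier at B3LYP/def2-SVP is 7.3 kcal/mol off the one at B3LYP-D3(BJ)/def2-SVP; the class's median added gives a sum of 2.0 kcal/mol, 0.5 kcal/mol away: within the allowance. This step belongs to the 49 steps counted.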